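We start from the structures on the board: `C/[CH:1]=[CH:4]/Br.Fc1cc(F)cc([C:9](=[O:8])[O:7][OH:5])c1>>C[C@H:1]1[C@H:4](Br)[O:5]1.Fc1cc(F)cc([C:9]([OH:8])=[O:7])c1`.

The forecaster pictured O5 delivered across the double bond in one transition state. As drawn, from left to right, this step is an epoxidation of an alkene by a peracid (the Prilezhaev reaction). Partner A is `C/[CH:1]=[CH:4]/Br`, which bears C1 and C4, and partner B is `[O:8]=[C:9]([O:7][OH:5])c1cc(F)cc(F)c1`, which bears H5, O5, O7, O8 and C9. We read off the drawing that C1 carries the methyl group and C4 the bromine. Three bonds form, namely C1-O5, C4-O5 and H5-O8, and two break, namely O5-H5 and O5-O7.

The forecaster reasoned that bromine would make partner A a poorer nucleophile, and that the barrier should sit above that of a propene-type double bond. The forecaster argued that the two fluorines would make O5 a better electrophile, and that this should partly compensate. The forecaster guessed one barrier from these two opposing effects. The forecaster reasoned that bromine would donate a lone pair into the double bond, and that this would raise electron density at C1. The forecaster expected O5 to bond more strongly to C1 than to C4, and it guessed a C1-O5 length from that. The forecaster expected O5-O7 to be stretched beyond a normal single bond, but it should still be unbroken. The forecaster concluded that the transition state would be central, with C1-O5 and C4-O5 partly formed and O5-O7 elongated but unbroken.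

Now we turn to the calculation and look at the saddle point, which carries a single imaginary frequency of 445i cm-1. On the carbon side, the optimised structure has C1-O5 measuring 1.96 Å at the transition state; the forecast of 2.00 Å for C1-O5 came out 0.04 Å too long, which counts as a hit. We also compare the two new contacts to O5: C4-O5 at the transition state, 2.21 Å, is longer than C1-O5, 1.96 Å.

We move along to the peroxide link, where the path starts from O5-O7 measuring 1.42 Å at the reactant end of the path and reaches O5-O7 measuring 1.83 Å at the transition state. The forecast of 1.86 Å for O5-O7 came out 0.03 Å too long, which counts as a hit.

For the hydrogen, the path has O5-H5 measuring 0.99 Å at the reactant end of the path and then O5-H5 measuring 1.01 Å at the transition state. At the other end of its journey, H5-O8 at the transition state, 1.62 Å, is longer than O5-H5, 1.01 Å.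

How far has each bond come? We need a scale for that, and here charges are IAO charges and bond orders are Wiberg bond orders in the IAO basis, at B3LYP-D3(BJ)/def2-SVP. O5-O7 has covered 48% of the way to its product bond order at the transition state, and C1-O5 has covered 39% of the way to its product bond order. C4-O5 has covered 25% of the way to its product bond order, and H5-O8 has covered 14% of the way to its product bond order. O5-H5 has covered 10% of the way to its product bond order. The several forming and breaking bonds have made 27% of their change in bond order on average. The blind forecast that the transition state would be central does not hold: the transition state is early. As for the hydrogen transfer, along the path H5-O8 and O5-H5 change together.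

Which way does charge travel between the two molecules? Partner A has given up 0.33 e of charge at the transition state, and partner B has taken up 0.33 e of charge at the transition state. We write the frontier orbitals beside that: the gap from the HOMO of partner B to the LUMO of partner A at B3LYP-D3(BJ)/def2-SVP, 7.5 eV, is larger than the gap from the HOMO of partner A to the LUMO of partner B at B3LYP-D3(BJ)/def2-SVP, 4.4 eV.

Now we come to the energy, and we fix the convention: unless something else is named, barriers are counted from the complex of the two partners and given in electronic energy, in the gas phase, at ωB97M-V/def2-TZVP//B3LYP-D3(BJ)/def2-SVP. Reshaping the two molecules for the saddle point has its price, and the electronic distortion energy of partner A at B3LYP-D3(BJ)/def2-SVP in the gas phase, 2.5 kcal/mol, is smaller than that of partner B, 27.3 kcal/mol. Set against that stands an electronic interaction energy of -16.9 kcal/mol between the two distorted partners at the transition state at B3LYP-D3(BJ)/def2-SVP in the gas phase.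

Between the two ends of the path the calculation finds a reaction energy of -56.5 kcal/mol between the minima at the two ends of the path, in electronic energy at ωB97M-V/def2-TZVP//B3LYP-D3(BJ)/def2-SVP in the gas phase.

For the climb, our first figure is a 12.8 kcal/mol barrier above the separated molecules, in electronic energy at B3LYP-D3(BJ)/def2-SVP in the gas phase.

The figure we want on the board for this step is a 28.4 kcal/mol barrier above the complex of the two partners, in electronic energy at ωB97M-V/def2-TZVP//B3LYP-D3(BJ)/def2-SVP in the gas phase. The blind forecast of 16.0 kcal/mol for the barrier in electronic energy above the complex of the two partners at ωB97M-V/def2-TZVP//B3LYP-D3(BJ)/def2-SVP in the gas phase came out 12.4 kcal/mol too low.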